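Start with what sits on the reacting atoms in this reaction: `CC[C:8](C)=[N+:6]=[N-:5].CS[C:2]#[CH:3]>>CC[C@@:8]1(C)[N:6]=[N:5][CH:3]=[C:2]1SC`. In the first molecule, C8 carries a methyl group and an ethyl group. In the second, C2 carries a methylthio group, attached through its sulfur, and C3 carries one hydrogen. The step drawn here, read from left to right, is a 1,3-dipolar cycloaddition of a diazo compound to an alkyne.

What do you have in the first molecule? You have a chain of three atoms, C8, N6 and N5, joined by two double bonds as drawn, with a formal positive charge on N6 and a formal negative charge on N5. N5 is the end of that chain and bears no substituent. And the second molecule? It is a carbon-carbon triple bond, C2-C3, with sulfur on one end and hydrogen on the other.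

Which atoms pair up? C8 bonds to C2, the carbon that bears sulfur, and N5 bonds to C3, the carbon that bears hydrogen. So two bonds form: C8-C2 and N5-C3. What becomes of the bonds already there? C8-N6 drops to a single bond, and C2-C3 drops to a double bond.

What do you get? You get one neutral molecule with a five-membered ring, closed by the two new bonds, and the formal charges are gone. C8 now bears four different groups: the methyl group, the ethyl group, N6 and C2. It is drawn as one configuration. Between N6 and N5 the product is drawn with a double bond.

Geometries from B3LYP-D3(BJ)/def2-SVP; on them electronic energies in the gas phase, barriers from the separated molecules. 5.7 kcal/mol at B3LYP-D3(BJ)/def2-SVP, 8.2 kcal/mol at B3LYP-D3(BJ)/def2-TZVP: this step's barrier moves by +2.5 kcal/mol between the two. Over 226 steps of the class, computed alike, that change has a median of +2.8 kcal/mol; its middle eight tenths run from +1.8 kcal/mol to +4.6 kcal/mol: this step lies inside that span. Add the class's median to a barrier at B3LYP-D3(BJ)/def2-SVP: in eight of ten or more of these steps the sum lay within 1.8 kcal/mol of the barrier at B3LYP-D3(BJ)/def2-TZVP; on a next step of the class allow for as much. Tried on this step: 8.5 kcal/mol expected, 8.2 kcal/mol found at B3LYP-D3(BJ)/def2-TZVP: off by 0.3 kcal/mol, inside the allowance.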